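Groups on the reacting atoms, read off `C[C@@H:7]1[CH2:4][C:9](=O)[N:3]1C>>C[CH:7]=[CH2:4].C[N:3]=[C:9]=O`: C7 bears a methyl group and one hydrogen and is drawn as a defined stereocentre, C4 is a methylene carbon with two hydrogens, C9 is the carbonyl carbon, and N3 bears a methyl group and no hydrogen. As drawn, from left to right, this step is a [2+2] cycloreversion of a beta-lactam to an alkene and an isocyanate.

The left side is a single molecule built on a four-membered ring of three carbons and one nitrogen. Going round that ring: C7 is bonded to C4, C4 to C9, C9 to N3, and N3 back to C7. N3 is an amide nitrogen, bonded to the carbonyl carbon C9, to the ring carbon C7 and to its methyl group. Every one of these four ring bonds changes in this step, and nothing outside the ring does. The carbonyl oxygen stays on C9, the methyl group on C7 stays on C7, and the methyl group on N3 stays on N3. No hydrogen changes place: C7 has one and C4 has two on both sides of the arrow.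

Two bonds break, C4-C9 and C7-N3. These are the two ring bonds that share no atom, so the ring comes apart into two pieces, one holding C7 and C4, the other holding N3 and C9. No new bond links atoms that were apart in the reactant. C4-C7 rises to a double bond, which makes the alkene, with C4 as its methylene end and the stereocentre gone. N3-C9 rises to a double bond, which makes the isocyanate, with C9 now doubly bonded to both nitrogen and oxygen.

B3LYP-D3(BJ)/def2-SVP for energies, geometries and harmonic frequencies alike, an ideal gas at 298.15 K and 1 atm; in this class one molecule passes through the saddle point, and barriers count from the reactant at its lowest located minimum. Added here are the changes in zero-point energy and thermal enthalpy and the entropy term, which is minus the temperature times the change in entropy. 55.0 kcal/mol in electronic energy, 50.5 kcal/mol in free energy: a correction of -4.5 kcal/mol. One molecule keeps its translation and nearly all its rotation: the entropy term alone comes to -1.7 kcal/mol. 43 reactions counted for the class: a median correction of -3.8 kcal/mol, four in five between -4.8 kcal/mol and -2.3 kcal/mol; here it lies inside that range. Taking 3.8 kcal/mol off the electronic barrier of each of these reactions gave the one in free energy to within 1.5 kcal/mol in at least four cases in five: the margin to keep. For this reaction the median correction gives 51.2 kcal/mol, the computed barrier 50.5 kcal/mol: a gap of 0.7 kcal/mol, inside the margin.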